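Which bonds have to be broken, which change their order in `CCC[C@:4]12[CH:2]=[CH:9][C@H:8]([CH2:3][CH2:6]1)[C:5](C#N)=[C:10]2C#N>>CCC[c:4]1[cH:2][cH:9][cH:8][c:5](C#N)[c:10]1C#N.[CH2:3]=[CH2:6]`, and what barrier belongs to that step?

The step drawn here, read from left to right, is a retro-Diels-Alder loss of an alkene from a bicyclooctadiene to an arene.

The two bonds to break are C4-C6 and C8-C3. Every other change lies between atoms that are already bonded to each other in the reactant, so no bond forms between atoms that were apart.

The reactant `CCC[C@:4]12[CH:2]=[CH:9][C@H:8]([CH2:3][CH2:6]1)[C:5](C#N)=[C:10]2C#N` is a single neutral bicyclic molecule with C4 and C8 as its bridgeheads, both drawn as stereocentres. Three two-carbon bridges join them. One runs from C4 through C2 and C9 to C8, with a double bond C2-C9. One runs from C4 through C6 and C3 to C8, with the single bond C3-C6. The third runs from C4 through C10 and C5 to C8, with a double bond C5-C10. Any two bridges and the two bridgeheads make a six-membered ring.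

At the reacting atoms, C4 carries a propyl chain and C8 a hydrogen. C5 and C10 each carry a cyano group, C2 and C9 each carry a hydrogen, and C3 and C6 are methylene carbons.

With C4-C6 and C8-C3 broken, C3-C6 rises to a double bond, and C3 and C6 end up as ethylene, `C=C`. In the remaining ring, C4-C2, C4-C10, C9-C8 and C8-C5, all drawn single in the reactant, gain double-bond character, while C2-C9 and C5-C10 give up double-bond character.

What is new in `CCC[c:4]1[cH:2][cH:9][cH:8][c:5](C#N)[c:10]1C#N` is the arene ring, which has no stereocentre and keeps the propyl chain on C4 beside the two neighbouring cyano groups.

In this class one molecule passes through the saddle point; level, geometries and harmonic frequencies: B3LYP-D3(BJ)/def2-SVP, gas phase; both barriers count from the reactant at its lowest located minimum.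

Vibrations keep half a quantum each even at absolute zero: the zero-point energy; its change on the way to the saddle point goes into the barrier.

28.1 kcal/mol in electronic energy, 25.5 kcal/mol with zero-point energy: a correction of -2.6 kcal/mol.

In the 113 reactions counted for this class the median correction is -2.7 kcal/mol, four in five from -3.0 kcal/mol to -2.5 kcal/mol.

Among these reactions a correction of -2.7 kcal/mol brought the electronic barrier to the one with zero-point energy, within a margin of 0.3 kcal/mol, in at least four cases in five.

Here: 28.1 kcal/mol less 2.7 kcal/mol leaves 25.4 kcal/mol, against 25.5 kcal/mol computed: 0.1 kcal/mol apart, inside the margin.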